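`COC(=O)[C:1](C#N)=[N+:2]=[N-:3].COC(=O)[CH:9]=[CH2:8]`

Let us put the bonds on the board. C1-C9 forms and N3-C8 forms. Those are the two new bonds, and nothing in the drawings is cut outright. The partners are the diazo compound `COC(=O)[C:1](C#N)=[N+:2]=[N-:3]` and the acrylate `COC(=O)[CH:9]=[CH2:8]`. In the diazo compound C1 bears a methyl ester group and a cyano group and is drawn with a double bond to N2, which bears the formal positive charge; N3 at the end of the chain bears the formal negative one. In the acrylate C9 is the carbon that holds the ester group and C8 is the methylene end. The product is `COC(=O)[C@@:1]1(C#N)[N:2]=[N:3][CH2:8][C@@H:9]1C(=O)OC`, a ring of five atoms as drawn, with no formal charges left.

We also read the bonds inside each partner. C1-N2 drops to a single bond. C9-C8 drops to a single bond. Going round, the reacting atoms are C1, N2, N3, C8 and C9, and at the transition state they form a ring of five atoms.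

What do we want to learn as we walk from the reactant end to the product end? Where do the atoms of the two new bonds stand at the start of the stretch, and what has the energy done by then? Where on that stretch does the transition state lie, and how high is it? Does the path show any stop between the two ends? And where do both contacts stand at the product end?

Two conventions are needed for that. For energies, the level is B3LYP-D3(BJ)/def2-SVP in the gas phase and the energies are given in electronic energy, unless something else is named; a barrier is counted from the complex of the two partners. For the bonds, by bond order is meant the Wiberg bond order in the IAO basis.

We begin at the reactant end and look at the two gaps, from C1 across to C9 and from N3 across to C8. 3% into the stretch of the path in which the bonds change, the electronic energy at B3LYP-D3(BJ)/def2-SVP in the gas phase stands at 10.7 kcal/mol above the complex of the two partners; C1-C9 is 2.70 Å long (bond order 0.04), N3-C8 is 2.47 Å long (0.07).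

Next on the board is the top of the path. In the calculation the transition state lies at 46% of the stretch of the path in which the bonds change, and judged by how far the bond changes have come, the transition state is central. The path's own saddle point has a barrier in electronic energy above the complex of the two partners at B3LYP-D3(BJ)/def2-SVP in the gas phase that comes to 23.1 kcal/mol. Beside it we write the single-point value on the same geometry, a barrier in electronic energy above the complex of the two partners at ωB97M-V/def2-TZVP//B3LYP-D3(BJ)/def2-SVP in the gas phase that comes to 26.1 kcal/mol.

How far along is each new bond when its change reaches the midway mark? For the carbon-carbon contact, C1-C9 is half changed at 59% of the stretch of the path in which the bonds change; for the nitrogen-carbon contact, N3-C8 is half changed at 49% of that stretch. As to any stop on the way, the path has a single stage.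

What remains is the product end, where we look at the same two distances again, now as sides of the closed ring, and at where the energy stands against our zero. 99% into the stretch of the path in which the bonds change, the electronic energy at B3LYP-D3(BJ)/def2-SVP in the gas phase stands at 5.7 kcal/mol below the complex of the two partners; C1-C9 is 1.68 Å long (bond order 0.87), N3-C8 is 1.49 Å long (0.98).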